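Which bonds have to be made and broken in `O=c1o[cH:8][c:5](C(F)(F)F)[cH:7][cH:4]1.CCOC(=O)[C:2]#[CH:9]>>CCOC(=O)[C:2]1=[CH:9][C@H:4]2C(=O)O[C@@H:8]1[C:5](C(F)(F)F)=[CH:7]2`, and what stands on each side of the step?

The step drawn here, read from left to right, is a Diels-Alder reaction of a 2-pyrone with an alkyne.

Two bonds have to be made, C4-C9 and C8-C2, and both join one reactant to the other. No connection between two atoms is gone on the product side; bonds change their drawn order instead. The left side holds two molecules. One is the pyrone `O=c1[cH:4][cH:7][c:5](C(F)(F)F)[cH:8]o1`, a six-membered ring of five carbons and one oxygen, with a lactone carbonyl group in the ring. Written with alternating bonds, it has double bonds at C4-C7 and C5-C8. The lactone carbonyl group sits on C4 and the ring oxygen on C8, and the trifluoromethyl group stands on C5, next to C8. The other molecule is the alkyne `[CH:9]#[C:2]C(=O)OCC`, ethyl propiolate, whose triple bond is C9-C2. Its C2 carries the ester group and its C9 a hydrogen. The right side holds one molecule, the bicyclic lactone `CCOC(=O)[C:2]1=[CH:9][C@@H:4]2[CH:7]=[C:5](C(F)(F)F)[C@H:8]1OC2=O`. C4 and C8 are its bridgeheads, linked through C9 and C2, through C7 and C5, and through the lactone group, and each of the two is a stereocentre. C4-C7 drops to a single bond, and C5-C8 drops to a single bond. C7-C5 rises to a double bond, and C9-C2 drops to a double bond.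

Each reaction energy is the difference between the separate, relaxed molecules of the two sides: what the product side has, less what the reactant side has; energies, geometries and harmonic frequencies alike come from B3LYP-D3(BJ)/def2-SVP, gas phase; throughout this class two molecules become one; 298.15 K, every species an ideal gas at 1 atm. In electronic energy the reaction energy is -45.7 kcal/mol, in free energy -27.5 kcal/mol: this step's correction comes to +18.2 kcal/mol. The entropy term alone comes to +14.9 kcal/mol: the product is one molecule where two moved and turned freely, and that motion is now vibration; the remaining +3.3 kcal/mol of the correction comes from zero-point energy and thermal enthalpy. Leaving the class aside and counting all 22,021 computed steps in which two molecules become one, none larger than 28 non-hydrogen atoms, the middle one of the corrections is +18.1 kcal/mol; four in five stay between +16.1 kcal/mol and +19.7 kcal/mol; where no class is known, add 18.1 kcal/mol to the electronic reaction energy and keep a margin of 2.0 kcal/mol. That count is mostly of cycloadditions, though, and a whole class of any kind can lie outside its margin, often at about 15 kcal/mol. The 389 steps counted for this class have their median correction at +18.1 kcal/mol, and four in five of the corrections lie between +16.6 kcal/mol and +18.9 kcal/mol; this step lies inside that range. For a further step of the class: add 18.1 kcal/mol to its electronic reaction energy to obtain the one in free energy; margin 1.5 kcal/mol (how far that range reaches from its median); the two margins come from how far the corrections scatter; the error of the level itself is in neither. On this step the coarser rule gives -27.6 kcal/mol against -27.5 kcal/mol computed: 0.1 kcal/mol apart, inside the coarser rule's margin of 2.0 kcal/mol. With the class known, -45.7 kcal/mol plus 18.1 kcal/mol comes to -27.6 kcal/mol, which leaves 0.1 kcal/mol to the computed -27.5 kcal/mol, inside the class's margin of 1.5 kcal/mol; of the two rules neither lands nearer.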